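Let us start with what the forecaster had in hand: the structures, the bonds that change, the level, the medium and the question, and no number from the calculation. You can put yourself in the same seat, so look at the step: `Br/[CH:9]=[CH:7]/[CH:1]=[CH2:5].O=C[C:2](F)=[CH2:6]>>O=C[C@@:2]1(F)[CH2:5][CH:1]=[CH:7][C@H:9](Br)[CH2:6]1`.

The step drawn here, read from left to right, is a Diels-Alder reaction.

Partner A is `[CH2:5]=[CH:1]/[CH:7]=[CH:9]/Br`, which bears C1, C5, C7 and C9, and partner B is `[CH2:6]=[C:2](F)C=O`, which bears C2 and C6.

What can you read off the drawing? Two bonds form, C5-C2 and C9-C6, and the product is a six-membered ring. C1-C7 rises to a double bond. C5-C1 drops to a single bond, C7-C9 drops to a single bond, and C2-C6 drops to a single bond. C2 carries the fluorine and the formyl group, and C9 carries the bromine. The arrangement under study is exo, with the formyl group s-cis to the C2-C6 double bond.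

So how high should the barrier be? The forecaster expected the aldehyde on C2 to pull electron density out of the alkene. The forecaster reasoned that the electronically favoured pairing would be C5 with C6. The forecaster judged the drawn pairing, C5 with C2 and C9 with C6, to be mismatched. A mismatched path should carry a barrier above that of a plain activated cycloaddition. The forecaster guessed a figure for the barrier on that ground.

And the two new bonds? The forecaster expected a short, well advanced C9-C6 bond to the electrophilic methylene. The forecaster reasoned that C5-C2 would stay stretched, since C2 would become a quaternary centre with a weaker local interaction. The forecaster guessed a distance for each.

What should the saddle point look like overall? The forecaster pictured both forming bonds still distant from their final single-bond values. The forecaster pictured the diene already partly pyramidalized as well. The forecaster concluded that the transition state would be central.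

Now you can open the calculation, and you need one convention for its energies: unless something else is named, an energy here is an electronic energy at ωB97M-V/def2-TZVP on geometries from B3LYP-D3(BJ)/def2-SVP in the gas phase and a barrier is counted from the separated molecules.

How high is the climb? The calculation gives a barrier of 18.1 kcal/mol above the separated molecules, in electronic energy at ωB97M-V/def2-TZVP//B3LYP-D3(BJ)/def2-SVP in the gas phase. The blind forecast of 20.5 kcal/mol for the barrier in electronic energy above the separated molecules at ωB97M-V/def2-TZVP//B3LYP-D3(BJ)/def2-SVP in the gas phase lies 2.4 kcal/mol over the calculated value.

For the step as a whole, you then have a -49.2 kcal/mol reaction energy between the separate, relaxed molecules of the two sides, in electronic energy at ωB97M-V/def2-TZVP//B3LYP-D3(BJ)/def2-SVP in the gas phase.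

What does the route between the two ends look like? The path has a single stage.

Go to the saddle point and look at the bond that closes onto the methylene carbon C6. There you find C9-C6 measuring 2.11 Å at the transition state. The forecast of 2.10 Å for C9-C6 is 0.01 Å shorter than the calculated value and counts as a hit.

On the other side of the ring stands C5-C2 measuring 2.44 Å. The forecast of 2.40 Å for C5-C2 is 0.04 Å shorter than the calculated value and counts as a hit.

For comparison, the path ends with C9-C6 measuring 1.53 Å at the product end of the path and C5-C2 measuring 1.53 Å.

The next question needs a second convention: charges are IAO charges and bond orders are Wiberg bond orders in the IAO basis, at B3LYP-D3(BJ)/def2-SVP.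

How far have the new bonds come? The optimised saddle point has a bond order of 0.44 for C9-C6 at the transition state and a bond order of 0.24 for C5-C2. C9-C6 stands at 43% of its change in bond order, and C5-C2 stands at 24% of its change in bond order. C9-C6 is further along than C5-C2 at the transition state.

What about the bonds of the old skeleton? Within partner A you find a bond order of 1.37 for C1-C7 at the transition state, a bond order of 1.55 for C5-C1 and a bond order of 1.43 for C7-C9. Partner B has a bond order of 1.42 for C2-C6.

Now put the two new bonds on one scale. On average the two forming bonds stand at 34% of their change in bond order. The blind forecast that the transition state would be central does not hold: the saddle point is early.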